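Which bonds have to be made, which have to be broken, and between which labelled atoms? You can read them off the step as drawn: `c1ccc([C:4]#[N+:5][CH2-:6])cc1.FC[C:8]#[CH:1]>>FC[C:8]1=[CH:1][C:4](c2ccccc2)=[N:5][CH2:6]1`. As drawn, from left to right, this step is a 1,3-dipolar cycloaddition of a nitrile ylide to an alkyne.

Start on the left. You have the nitrile ylide `[CH2-:6][N+:5]#[C:4]c1ccccc1`, and its two reacting ends are C4, which bears the phenyl group, and C6, a methylene end with the formal negative charge. The formal positive charge stands on N5, between those two ends. Beside it you have the alkyne `[CH:1]#[C:8]CF`. C1 is the terminal carbon of its triple bond and bears one hydrogen, and C8 bears the fluoromethyl group. And the right side? You find one molecule, `FCC1=CC(c2ccccc2)=NC1`, a five-membered ring with no formal charge on any atom.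

What is new on that side? C4-C1 forms, joining the phenyl-bearing carbon of the ylide to the hydrogen-bearing end of the alkyne. C6-C8 forms, joining the methylene end to the carbon with the fluoromethyl group. And what is gone? As drawn, no bond breaks outright. C1-C8 is a triple bond on the left and a double bond on the right, and the carbon-nitrogen triple bond of the ylide is a double bond in the ring.

Both reaction energies are taken between the separate, relaxed molecules of the two sides, the reactant side's energy being taken off the product side's; geometries, harmonic frequencies and energies are all computed at B3LYP-D3(BJ)/def2-SVP in the gas phase; throughout this class two molecules become one. The electronic reaction energy of this step, -96.1 kcal/mol, becomes -90.5 kcal/mol with zero-point energy: the correction amounts to +5.6 kcal/mol. Zero-point energy is what vibrations hold even at absolute zero; where two molecules join, part of their translation and rotation turns into new vibrations, which add to the product side's zero-point energy. Over all 22,029 computed steps in which two molecules become one, whatever their class, none larger than 28 non-hydrogen atoms, the correction has a median of +4.5 kcal/mol, and four in five lie between +3.4 kcal/mol and +5.6 kcal/mol; for a similar step of a class not counted here: add 4.5 kcal/mol to its electronic reaction energy; margin 1.1 kcal/mol. That count is mostly of cycloadditions, though, and a whole class of any kind can lie outside its margin. In this one class 296 steps are counted: median correction +5.7 kcal/mol, four fifths of them between +5.4 kcal/mol and +6.4 kcal/mol; the step told here stands inside that range. On a further step of the class the estimate of the reaction energy with zero-point energy is its electronic reaction energy plus 5.7 kcal/mol, give or take 0.7 kcal/mol (how far that range reaches from its median); a margin here is on the correction alone, not on the reaction energy's own accuracy. On this step the coarser rule gives -91.6 kcal/mol against -90.5 kcal/mol computed: 1.1 kcal/mol apart, inside the coarser rule's margin of 1.1 kcal/mol. The class's rule on this step: -96.1 kcal/mol plus 5.7 kcal/mol gives -90.4 kcal/mol, 0.1 kcal/mol from the computed -90.5 kcal/mol, inside the class's margin of 0.7 kcal/mol; here the class's rule comes nearer.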